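`Fc1ccc([N:7]=[N+:9]=[N-:1])cc1.CS[C:2]#[C:5]C`

Which bonds change when this aryl azide meets this alkyne, and how high is the barrier of the step? As drawn, a para-fluorophenyl ring sits on N7 of the azide, a methylthio group sits on C2 of the alkyne, and a methyl group sits on C5: `Fc1ccc([N:7]=[N+:9]=[N-:1])cc1.CS[C:2]#[C:5]C>>CS[c:2]1[n:7](-c2ccc(F)cc2)[n:9][n:1][c:5]1C`. As drawn, from left to right, this step is a 1,3-dipolar cycloaddition of an azide to an alkyne.

The azide is a chain of three nitrogen atoms, N7, N9 and N1, joined by double bonds as drawn. N9 bears a formal positive charge, N1 bears a formal negative charge, and the molecule as a whole is neutral. N7 is the one nitrogen of the chain bonded to carbon, a carbon of the benzene ring, and the fluorine stands on the ring carbon para to that position. N1 is the terminal atom of the chain, and its one neighbour is N9.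

The alkyne holds four carbon atoms and one sulfur atom. C2 and C5 are joined by the triple bond, and neither bears a hydrogen. C2 carries the sulfur of the methylthio group, and C5 carries the methyl group. The two carbons of the triple bond bear different groups, and the drawing pairs each with one end of the azide: N7 with C2, and N1 with C5.

Two bonds form in this step, N7-C2 and N1-C5, and nothing leaves: every atom of both molecules stands in the product. N9 is the middle atom of the chain and gains no bond to carbon. C2-C5 is a triple bond in the alkyne and N9-N1 a double bond in the azide, and both are bonds of the new ring in the product.

The product holds a new five-membered triazole ring. In that ring, N7 bears the para-fluorophenyl group, C2 bears the methylthio group, and C5 bears the methyl group.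

B3LYP-D3(BJ)/def2-SVP for energies, geometries and harmonic frequencies alike, ideal gases at 298.15 K and 1 atm each; in this class two molecules meet at the saddle point, and barriers count from the separated molecules. The Gibbs free energy of activation is the electronic barrier plus the changes in zero-point energy and thermal enthalpy, plus the entropy term, which is minus the temperature times the change in entropy. A correction of +13.3 kcal/mol leads from 14.3 kcal/mol in electronic energy to 27.6 kcal/mol in free energy. The entropy term alone comes to +13.0 kcal/mol: at the saddle point two molecules move as one unit, and free motion has turned into vibration. In the 132 reactions counted for this class the median correction is +12.4 kcal/mol, four in five from +11.5 kcal/mol to +14.1 kcal/mol; here it lies inside that range. A margin of 1.7 kcal/mol around the electronic barrier plus 12.4 kcal/mol took in at least four in five of these reactions: keep it for a further reaction. Here: 14.3 kcal/mol plus 12.4 kcal/mol makes 26.7 kcal/mol, against 27.6 kcal/mol computed: 0.9 kcal/mol apart, inside the margin.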